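Student: What does the transition state look like when these two molecules close a ring, and how high is the barrier?

The forecaster thought at once of a cycloaddition in which a chain of four carbons adds across a nitrogen-oxygen double bond. Before I retell the rest, let us fix the names: partner A is `[CH2:6]=[CH:5]/[CH:2]=[CH:1]/SC`, which bears C1, C2, C5 and C6, and partner B is `C[N:7]=[O:3]`, which bears O3 and N7. On the drawn structures, C6-N7 forms and C1-O3 forms, and a ring of six atoms results in the product `CS[C@@H:1]1[CH:2]=[CH:5][CH2:6][N:7](C)[O:3]1`, with the methylthio group on C1, the carbon next to the ring oxygen.

Now the reasoning from the structures alone. The forecaster reasoned that the methylthio group on C1 gives electron density from a lone pair into the carbon chain. It reasoned that this would push the filled frontier orbital up and place its greatest weight on the far end of the chain, C6. To the forecaster, the empty orbital of the nitroso partner should sit mostly on nitrogen. The best overlap was therefore expected between C6 and N7, and that contact should be the tighter of the two at the saddle point. The contact between C1 and O3 was expected to remain the longer one. The forecaster argued that the nitrogen-oxygen double bond is weak and polar, and that the pairing with this chain should make the reaction release much energy. From that it inferred that the barrier would be low and that the transition state would come early.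

Let us go through the calculation, geometry first. The reacting atoms form a ring of six atoms at the saddle point, in the endo arrangement. For the carbon-nitrogen contact the optimised structure has C6-N7 at 1.96 Å at the transition state. On this distance, the forecast of 2.05 Å for C6-N7 came out 0.09 Å too long, which counts as a hit. The carbon-oxygen contact comes next, with C1-O3 at 2.60 Å. The forecast of 2.50 Å for C1-O3 came out 0.10 Å too short, which counts as a hit.

Lengths tell only part of it, and bond orders say how much bonding is already there. A word on definitions: bond orders are Wiberg bond orders in the IAO basis and charges are IAO charges, at B3LYP-D3(BJ)/def2-SVP. By that measure, C6-N7 has made 44% of its change in bond order at the transition state, and C1-O3 has made 13% of its change in bond order. For the pair, the two forming bonds have made 28% of their change in bond order on average. As to where the saddle point lies along the path, the blind forecast that the transition state would be early holds: the transition state is early.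

That leaves your second question, the height. One convention before any energy: unless something else is named, an energy here is an electronic energy at ωB97M-V/def2-TZVP on geometries from B3LYP-D3(BJ)/def2-SVP in the gas phase, and a barrier is counted from the separated molecules. The product side lies at a reaction energy in electronic energy between the separate, relaxed molecules of the two sides at ωB97M-V/def2-TZVP//B3LYP-D3(BJ)/def2-SVP in the gas phase that comes to -36.1 kcal/mol. For the climb itself the calculation finds a barrier in electronic energy above the separated molecules at ωB97M-V/def2-TZVP//B3LYP-D3(BJ)/def2-SVP in the gas phase that comes to 11.5 kcal/mol. Concerning that height, the blind forecast of 11.0 kcal/mol for the barrier in electronic energy above the separated molecules at ωB97M-V/def2-TZVP//B3LYP-D3(BJ)/def2-SVP in the gas phase came out 0.5 kcal/mol too low, which counts as a hit.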